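Let us put the step on the board, `Fc1c(F)c(F)c([N:1]=[N+:2]=[N-:8])c(F)c1F.FC[C:9]#[CH:7]>>FC[c:9]1[n:8][n:2][n:1](-c2c(F)c(F)c(F)c(F)c2F)[cH:7]1`, and read off which groups sit on the reacting atoms. The pentafluorophenyl ring sits on N1. N2 stands in the middle of the azide chain, and N8 is its terminal nitrogen. On the other partner, C7 is the alkyne carbon that bears a hydrogen, and C9 bears the fluoromethyl group. Two bonds must form, N1-C7 and N8-C9. The drawn product holds a ring of five atoms, three of them nitrogen.

The step drawn here, read from left to right, is a 1,3-dipolar cycloaddition of an azide to an alkyne.

What might we say before any calculation? From the structures one would expect a thermal reaction of an aryl azide with an unactivated terminal alkyne to be slow. The forecaster reasoned that the pentafluorophenyl ring would pull electron density out of the azide and shave something off that climb. It reasoned that the fluoromethyl group would polarise the triple bond slightly and leave C7 as the nucleophilic end. The forecaster expected N8 to be the electrophilic end, so C7 meeting N1 should be the poorer electronic match and should cost a little. For the overall energy, the forecaster reasoned that trading pi bonding for two new sigma bonds in the ring would be strongly exothermic.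

So how high is the climb? Before we write anything down, unless the sentence names something else, read every energy as electronic energy at ωB97M-V/def2-TZVP on geometries from B3LYP-D3(BJ)/def2-SVP in the gas phase and every barrier as measured from the separated molecules. The calculation finds a 16.2 kcal/mol barrier above the separated molecules, in electronic energy at ωB97M-V/def2-TZVP//B3LYP-D3(BJ)/def2-SVP in the gas phase. The blind forecast of 22.0 kcal/mol for the barrier in electronic energy above the separated molecules at ωB97M-V/def2-TZVP//B3LYP-D3(BJ)/def2-SVP in the gas phase lies 5.8 kcal/mol over the calculated value.

Now, where do we start counting? The other zero on our board is the complex that the two partners form at the reactant end of the path. From there we have a 19.8 kcal/mol barrier above the complex of the two partners, in electronic energy at ωB97M-V/def2-TZVP//B3LYP-D3(BJ)/def2-SVP in the gas phase. Back on the geometries' own level, counted from the complex of the two partners the barrier in electronic energy at B3LYP-D3(BJ)/def2-SVP in the gas phase is 5.0 kcal/mol higher than counted from the separated molecules. The depth of the complex is no sharp number here: in a double-zeta basis close partners borrow each other's basis functions, and that lowers both the complex and the transition state by a few kcal/mol against the separated molecules.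

Next we leave the structures alone and change only the method applied to them. The barrier in electronic energy above the separated molecules in the gas phase, always with the saddle point and the minima on both sides as optimised at B3LYP-D3(BJ)/def2-SVP, comes to 10.3 kcal/mol at B3LYP-D3(BJ)/def2-SVP, 8.6 kcal/mol at B3LYP-D3(BJ)/6-31G(d), 14.0 kcal/mol at B3LYP-D3(BJ)/def2-TZVP, 14.2 kcal/mol at M06-2X/6-31G(d) and 16.2 kcal/mol at ωB97M-V/def2-TZVP. We can take these one at a time. Set against B3LYP-D3(BJ)/def2-SVP, B3LYP-D3(BJ)/6-31G(d)//B3LYP-D3(BJ)/def2-SVP lowers the barrier, counted from the separated molecules, by 1.7 kcal/mol; both barriers are in electronic energy in the gas phase. Set against B3LYP-D3(BJ)/def2-SVP, B3LYP-D3(BJ)/def2-TZVP//B3LYP-D3(BJ)/def2-SVP raises the barrier, counted from the separated molecules, by 3.7 kcal/mol; both barriers are in electronic energy in the gas phase. Set against B3LYP-D3(BJ)/def2-SVP, M06-2X/6-31G(d)//B3LYP-D3(BJ)/def2-SVP raises the barrier, counted from the separated molecules, by 3.9 kcal/mol; both barriers are in electronic energy in the gas phase.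

Where does the step lead, then? The two sides show a reaction energy of -72.3 kcal/mol between the separate, relaxed molecules of the two sides, in electronic energy at ωB97M-V/def2-TZVP//B3LYP-D3(BJ)/def2-SVP in the gas phase. The blind forecast of -55.0 kcal/mol for the reaction energy in electronic energy between the separate, relaxed molecules of the two sides at ωB97M-V/def2-TZVP//B3LYP-D3(BJ)/def2-SVP in the gas phase lies 17.3 kcal/mol over the calculated value. The path shows a reaction energy of -68.7 kcal/mol between the minima at the two ends of the path, in electronic energy at ωB97M-V/def2-TZVP//B3LYP-D3(BJ)/def2-SVP in the gas phase. The geometries' own level gives a reaction energy of -66.5 kcal/mol between the minima at the two ends of the path, in electronic energy at B3LYP-D3(BJ)/def2-SVP in the gas phase.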